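`[CH2:3]=[O+:7][O-:6].C1CC1[CH:8]=[CH2:5]>>C1CC1[C@H:8]1[O:6][O:7][CH2:3][CH2:5]1`

`[CH2:3]=[O+:7][O-:6].Fc1cccc([CH:8]=[CH2:5])c1>>Fc1cccc([C@H:8]2[O:6][O:7][CH2:3][CH2:5]2)c1`

The two reactions shown share their class: either one, taken from left to right as drawn, is a 1,3-dipolar cycloaddition of a carbonyl oxide to an alkene.

What stays the same in the cyclopropyl member and the 3-fluorophenyl member is the carbonyl oxide on the left-hand side, `[CH2:3]=[O+:7][O-:6]`: C3 is a methylene carbon double-bonded to O7, O7 carries a formal positive charge, and O6 at the end of the chain carries a formal negative charge. Beside it stands an alkene with a methylene end, C5, double-bonded to C8: `C1CC1[CH:8]=[CH2:5]` in the cyclopropyl member and `Fc1cccc([CH:8]=[CH2:5])c1` in the 3-fluorophenyl member. The right-hand side is a single molecule in each case, `C1CC1[C@H:8]1[O:6][O:7][CH2:3][CH2:5]1` and `Fc1cccc([C@H:8]2[O:6][O:7][CH2:3][CH2:5]2)c1`. Its ring has five members, three carbons and two oxygens. Two bonds form, C3-C5 and O6-C8, and they close that ring. C3-O7 drops to a single bond, and C5-C8 drops to a single bond. No bond breaks as drawn, and the formal charges on O6 and O7 are gone. The one group that is changed is the substituent on C8: a cyclopropyl group in the cyclopropyl member, a 3-fluorophenyl group in the 3-fluorophenyl member. On the left-hand side it sits on an alkene carbon, on the right-hand side on the ring carbon bonded to O6; in each case C8 is an atom whose bonds change, and the group is attached to it directly. The fluorine of the 3-fluorophenyl group stands at the meta position of its benzene ring, away from the atoms whose bonds change.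

The structures of reactants and products were optimised once, in the gas phase, and both media use them; the four reaction energies are electronic energies, computed at B3LYP-D3(BJ)/def2-SVP; both reaction energies are defined alike: the difference between the separate, relaxed molecules of the two sides, with the left-hand side subtracted; which member has the lower, that is the more negative, reaction energy is said only for differences above 1.0 kcal/mol. The cyclopropyl member's reaction energy in the gas phase amounts to -69.2 kcal/mol, the 3-fluorophenyl member's to -65.9 kcal/mol; the difference comes to 3.3 kcal/mol, and the lower value belongs to the cyclopropyl member. The reaction energies in a conductor-like polarizable continuum model of toluene are -66.5 kcal/mol (the cyclopropyl member) and -63.5 kcal/mol (the 3-fluorophenyl member); the cyclopropyl member's reaction energy is the lower of the two, by 3.0 kcal/mol. The difference, the 3-fluorophenyl member's reaction energy less the cyclopropyl member's, is itself a reaction energy: that of a formal exchange, the 3-fluorophenyl member's reaction run forwards and the cyclopropyl member's run backwards. The shifts from the gas phase to the conductor-like model of toluene are +2.7 kcal/mol (the cyclopropyl member) and +2.4 kcal/mol (the 3-fluorophenyl member); that takes the difference from +3.3 kcal/mol to +3.0 kcal/mol: a change of 0.3 kcal/mol. In this class, where 196 pairs of 175 reactions are counted, this change of medium shifts a reaction energy by 2.3 kcal/mol and the difference within a pair by 0.3 kcal/mol, median sizes; in eight pairs out of ten the difference changes by at most 0.6 kcal/mol; a lower member is named in the gas phase in 136 pairs; in the conductor-like model of toluene that member stays lower in 130, gives way in none, and the call is too close in 6; that count includes this pair. In the case of one more pair from this class, the difference in the conductor-like model of toluene can be put equal to the one in the gas phase, a rule that is off by 0.6 kcal/mol or less eight times out of ten; the lower member stays the lower in 130 of 136 pairs that can be ranked; for a single reaction energy the median shift is 2.3 kcal/mol, two times the difference's 0.3 kcal/mol or more; whether the continuum model is right in itself, these counts do not say. In this pair the difference changes by 0.3 kcal/mol, within the rule's 0.6 kcal/mol; the ranking is the same both times: the cyclopropyl member lies lower in the gas phase and in the conductor-like model of toluene.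

How often such an estimate holds was counted on some computed cases of the class; for further cases it may hold less often.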